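Student: the ketene and the cyclic enol ether can join in two orientations; which bonds does each orientation make, and how high is each barrier?

Start with what stands on the reacting atoms. The ketene `O=[C:9]=[CH:5]F` has two reacting carbons. C9 is the middle carbon, doubly bonded to oxygen on one side and to C5 on the other. C5 is the end carbon, and it bears a fluorine and a hydrogen. The partner `C1CO[CH:2]=[CH:6]C1` is a six-membered ring with one oxygen in it and one double bond. C2 is the alkene carbon bonded to the ring oxygen. C6 is the alkene carbon next to it, and its other ring neighbour is a methylene group.

The fork lies in how the ketene is laid across the alkene. On path 1 the bonds C9-C6 and C5-C2 form, giving `O=[C:9]1[C@H:6]2CCCO[C@H:2]2[C@H:5]1F`. On path 2 the bonds C9-C2 and C5-C6 form, giving `O=C1[C@H](F)[C@H]2CCCO[C@@H]12`. On either path a four-membered ring closes, fused to the oxygen-containing ring.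

Someone who sees only the structures can reason as follows. The forecaster reasoned that C9 should be the electrophilic site of the ketene. It reasoned that the ring oxygen would push electron density onto C6, and that C2 could carry positive charge next to that oxygen. To the forecaster, path 1 would be the matched pairing, with the nucleophilic carbon meeting C9. On path 2 the forecaster expected positive charge on C6, where no heteroatom would support it. The forecaster expected that path 1 would have the lower barrier, by a clear gap.

A word on the convention: barriers are counted from the separated molecules; unless something else is named they are given in electronic energy, in the gas phase, at ωB97M-V/def2-TZVP//B3LYP-D3(BJ)/def2-SVP. As to the ranking, the blind forecast that path 1 would have the lower barrier holds: the barrier in electronic energy above the separated molecules at ωB97M-V/def2-TZVP//B3LYP-D3(BJ)/def2-SVP in the gas phase on path 1, 3.5 kcal/mol, is lower than that on path 2, 19.6 kcal/mol. On the size of the difference, the blind forecast of 7.0 kcal/mol for the gap by which path 1 would lie below the other, both barriers taken in electronic energy above the separated molecules at ωB97M-V/def2-TZVP//B3LYP-D3(BJ)/def2-SVP in the gas phase, came out 9.1 kcal/mol too small. In the calculation the barrier in electronic energy above the separated molecules at ωB97M-V/def2-TZVP//B3LYP-D3(BJ)/def2-SVP in the gas phase of path 2 lies 16.1 kcal/mol above that of path 1, and path 1 is favoured over path 2, of the paths computed.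

Now look at what sets the two saddle points apart. For the terms used, by bond order is meant the Wiberg bond order in the IAO basis, by charge the IAO charge, at B3LYP-D3(BJ)/def2-SVP. Take path 1: C9-C6 has made 47% of its change in bond order at the transition state of path 1, while C5-C2 has made 9% of its change in bond order. Accordingly at the transition state of path 1, C5-C2 is less advanced than C9-C6, and the transition state of path 1 is early. Turn to path 2: C9-C2 has made 75% of its change in bond order at the transition state of path 2, and C5-C6 has made 35% of its change in bond order. There C9-C2 is further along than C5-C6 at the transition state of path 2, and the transition state of path 2 is central.

The alkene carbons come next. The optimised saddle point has a charge of -0.20 e on C6 at the transition state of path 1 and a charge of 0.16 e on C2. Its rival shows a charge of 0.04 e on C2 at the transition state of path 2 and a charge of -0.05 e on C6. For the middle carbon of the ketene, the charge on C9 at the transition state of path 1, 0.28 e, and that at the transition state of path 2, 0.28 e, are about the same. For the fluorine-bearing end, the charge on C5 at the transition state of path 2, 0.04 e, is more positive than that at the transition state of path 1, -0.04 e.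

Does the charge on C5 go along with the barrier here?

In this pair the lower barrier in electronic energy above the separated molecules at ωB97M-V/def2-TZVP//B3LYP-D3(BJ)/def2-SVP in the gas phase goes with the more negative charge on C5 at the transition state.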